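The case concerns two reactions, the trimethylsilyl member `C[Si](C)(C)[C:9]1=[CH:2][C@@H:6](C)[S:8](=O)(=O)[CH2:7]1>>C[Si](C)(C)[C:9](/[CH:2]=[CH:6]/C)=[CH2:7].O=[S:8]=O` and the trimethylsiloxy member `C[Si](C)(C)O[C:9]1=[CH:2][C@@H:6](C)[S:8](=O)(=O)[CH2:7]1>>C[Si](C)(C)O[C:9](/[CH:2]=[CH:6]/C)=[CH2:7].O=[S:8]=O`. Taken from left to right as drawn, each of the two reactions is a cheletropic loss of sulfur dioxide from a 3-sulfolene to a diene.

Common to both members is the left-hand ring, which is five-membered and contains one sulfur atom and four carbon atoms. In both drawings, S8 carries two oxygen atoms and is bonded to C6 and C7, C2 is joined to C9 by a double bond, and C6 bears a methyl group. Each right-hand side holds two molecules: sulfur dioxide, which contains S8, and an open-chain diene with the carbon sequence C7, C9, C2, C6. The bonds C6-S8 and C7-S8 break, and the ring is gone. C6-C2 rises to a double bond, C9-C7 rises to a double bond, and C2-C9 drops to a single bond. The one group that is changed is the group on C9. In the trimethylsilyl member, a silicon atom with three methyl groups is bonded directly to C9; in the trimethylsiloxy member, an oxygen atom is bonded to C9 and carries that silicon atom. On both sides the group stands on C9, an end of both C2-C9 and C9-C7. On the left-hand side, C9 is bonded to C7, an end of C7-S8, and to C2, the ring neighbour of C6.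

The same structures, those optimised at B3LYP-D3(BJ)/def2-SVP, are used at both levels; neither the kind of energy nor the medium changes: each number is an electronic reaction energy in the gas phase; which member has the lower, that is the more negative, reaction energy is said only for differences above 1.0 kcal/mol; a reaction energy is, for both members, the difference between the separate, relaxed molecules of the two sides, left-hand side subtracted from right-hand side. For the reaction energy at B3LYP-D3(BJ)/def2-SVP the calculation returns 11.1 kcal/mol for the trimethylsilyl member and 8.6 kcal/mol for the trimethylsiloxy member; the trimethylsiloxy member's reaction energy is the lower of the two, by 2.5 kcal/mol. At B3LYP-D3(BJ)/def2-TZVP the trimethylsilyl member shows a reaction energy of 15.5 kcal/mol, the trimethylsiloxy member one of 11.5 kcal/mol: the trimethylsiloxy member is lower in reaction energy by 4.0 kcal/mol. The trimethylsiloxy member's reaction energy less the trimethylsilyl member's equals the energy of an exchange on paper, in which the trimethylsiloxy member's reaction runs forwards and the trimethylsilyl member's backwards. Putting B3LYP-D3(BJ)/def2-TZVP in place of B3LYP-D3(BJ)/def2-SVP shifts the trimethylsilyl member's reaction energy by +4.4 kcal/mol and the trimethylsiloxy member's by +2.9 kcal/mol; with its sign, the difference is -2.5 kcal/mol before and -4.0 kcal/mol after the change, 1.5 kcal/mol apart. From 294 reactions of this class 438 pairs were formed and counted: a reaction energy shifts by 4.2 kcal/mol in the median, a difference by 0.6 kcal/mol (sizes only); eight in ten differences change by 1.3 kcal/mol at most; a lower member can be named at B3LYP-D3(BJ)/def2-SVP in 330 pairs: at B3LYP-D3(BJ)/def2-TZVP the same member is lower in 299, the other in none, and the call is too close in 31; this pair was itself counted for the class. Looking ahead to the next pair of this class, the difference at B3LYP-D3(BJ)/def2-TZVP can be put equal to the one at B3LYP-D3(BJ)/def2-SVP, a rule that is off by 1.3 kcal/mol or less eight times out of ten; the ranking is kept in 299 of 330 ranked pairs; for a single reaction energy the median shift is 4.2 kcal/mol: at least twice a difference's 0.6 kcal/mol; the accuracy of either level is not what these counts test. This pair's own difference changes by 1.5 kcal/mol between the two settings, outside the rule's 1.3 kcal/mol; and the trimethylsiloxy member keeps the lower reaction energy from B3LYP-D3(BJ)/def2-SVP to B3LYP-D3(BJ)/def2-TZVP.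

How often such an estimate holds was counted on some computed cases of the class; for further cases it may hold less often.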